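What sits on and next to the reacting atoms? The step as drawn is `c1c([c:1]c(c(c1Cl)CC[C@H]1C[C@@H](O)CC(=O)O1)OC[CH:7]=[CH2:6])Cl>>c1(cc(c(c2OC[C@@H:7]([c:1]12)[CH2:6])CC[C@@H]1OC(C[C@@H](C1)O)=O)Cl)Cl`. C1 is a ring carbon that bears no hydrogen and is drawn as a radical centre. One of its ring neighbours carries a chlorine, and the other carries the ether oxygen. C7 is the inner alkene carbon, tied through a methylene group to that oxygen, and C6 is the terminal methylene end. What happens here is an attack of an aryl radical on an allyl group that makes a five-membered ring.

Which bonds have to change? C7-C1 forms, and C6-C7 drops to a single bond. In the product the radical centre is drawn on C6.

What could be expected from the drawings alone? The forecaster reasoned that aryl sigma radicals are among the most reactive carbon radicals. It reasoned that a strong sigma bond replacing a pi bond should point to an early transition state and a low barrier. Twisting the allyl group about the aryl-oxygen bond was thought to cost some energy and keep the barrier from vanishing. The forecaster expected the forming bond between C7 and C1 to remain long at the transition state.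

Those are arguments, and a sceptic wants lengths. What does the alkene bond measure before anything happens? The calculation returns C6-C7 measuring 1.32 Å in the path's first minimum. And at the transition state? The optimised structure shows C7-C1 of length 2.40 Å in the transition structure, beside C6-C7 measuring 1.34 Å at the saddle. The guess of 2.29 Å for C7-C1 proved 0.11 Å too short. What do C7-C1 and C6-C7 measure in the product? Here the structure has a C7-C1 distance of 1.52 Å at the end of the path and a C6-C7 distance of 1.49 Å at the end of the path.

Now the energies, and a sceptic asks what kind they are. Gas-phase electronic energy is meant, counted from the reactant-side minimum. Both energies and geometries were taken from OrbMol v2 (a neural network potential). What is the barrier? The calculation puts it at a barrier of 1.0 kcal/mol. The blind forecast of 5.0 kcal/mol for the barrier came out 4.0 kcal/mol too high. Where does the step finish? Its balance is a -38.0 kcal/mol reaction energy, from the first minimum to the last. The path was followed from one starting conformer. The potential approximates ωB97M-V/def2-TZVPD.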